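`C[C@H:4]([C:9](CC#N)=[O:2])[Si:3](C)(C)C`

Let us look at the one thing that differs between our two molecules: the group on C9 is cyanomethyl in one and ethoxy in the other. On the board, the cyanomethyl member is `C[C@H:4]([C:9](CC#N)=[O:2])[Si:3](C)(C)C>>C/[CH:4]=[C:9](\CC#N)[O:2][Si:3](C)(C)C`, and the ethoxy member is `CCO[C:9](=[O:2])[C@H:4](C)[Si:3](C)(C)C>>CCO/[C:9]([O:2][Si:3](C)(C)C)=[CH:4]\C`.

In both drawings C9 is a carbonyl carbon, bonded to O2 and to C4, and C4 also holds Si3 and a methyl group. Reading the labels across either arrow, we see the silyl group move from carbon to oxygen: Si3-C4 breaks and Si3-O2 forms. C4-C9 rises to a double bond, and C9-O2 drops to a single bond. The varied group stands on C9, the atom between C4 and O2. C9 keeps its three neighbours, and its bonds to C4 and O2 change order.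

What does swapping that one group do to the barrier of this shift? And where does each step end? Unless something else is named, an energy here is an electronic energy at ωB97M-V/def2-TZVP on geometries from B3LYP-D3(BJ)/def2-SVP in the gas phase, and a barrier is counted from the reactant at its lowest located minimum. For our pair, from the cyanomethyl member to the ethoxy member the barrier in electronic energy above the reactant at its lowest located minimum at ωB97M-V/def2-TZVP//B3LYP-D3(BJ)/def2-SVP in the gas phase goes up by 2.7 kcal/mol, from 31.9 kcal/mol to 34.6 kcal/mol.

Now we go to the two transition states, each with its pair of silicon bonds. By bond order is meant the Wiberg bond order in the IAO basis, by charge the IAO charge, at B3LYP-D3(BJ)/def2-SVP. How far has each silicon bond come? We take Si3-C4, on the carbon joined to C9, and then Si3-O2. Si3-C4 and Si3-O2 are about equally far along at the transition state of the ethoxy member. Setting the members side by side, the two members are about the same in the mean share of their change in bond order that the two forming and breaking bonds have made and the charge on Si3, all at the transition state. On the position along the path, the transition state is central in both members.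

How evenly do the bonds change across the whole shift? The synchronicity at the transition state of the ethoxy member, 0.98, is larger than that at the transition state of the cyanomethyl member, 0.89.

Next we turn to the charges on the two atoms between which the silyl group travels. The charge on C4 at the transition state of the ethoxy member, -0.38 e, is more negative than that at the transition state of the cyanomethyl member, -0.34 e. At the oxygen end, the charge on O2 at the transition state of the cyanomethyl member, -0.52 e, is more positive than that at the transition state of the ethoxy member, -0.56 e.

Where does each step end? The reaction energy in electronic energy between the separate, relaxed molecules of the two sides at ωB97M-V/def2-TZVP//B3LYP-D3(BJ)/def2-SVP in the gas phase for the cyanomethyl member, -11.0 kcal/mol, is lower than that for the ethoxy member, 4.8 kcal/mol.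

Returning to the barriers, the barrier in electronic energy above the reactant at its lowest located minimum at B3LYP-D3(BJ)/def2-SVP in the gas phase for the ethoxy member, 37.9 kcal/mol, is higher than that for the cyanomethyl member, 34.9 kcal/mol.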